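On the board we have `O=[C:1]1[O:5][C@@H:11]2[CH:9]=[CH:6][C@@:10]1(Cl)[CH:2]=[C:4]2Br`. Chlorine sits on the bridgehead C10, which also carries the carbonyl carbon C1. The other bridgehead, C11, carries one hydrogen and the ring oxygen O5, and its neighbour C4 carries bromine. C2 stands between C4 and C10. Now we draw the whole step: `O=[C:1]1[O:5][C@@H:11]2[CH:9]=[CH:6][C@@:10]1(Cl)[CH:2]=[C:4]2Br>>O=[C:1]=[O:5].Cl[c:10]1[cH:6][cH:9][cH:11][c:4](Br)[cH:2]1`. The step drawn here, read from left to right, is a retro-Diels-Alder loss of carbon dioxide from the bicyclic adduct of a 2-pyrone and an alkyne. Two bonds break, C10-C1 and C11-O5. C1 leaves with both its oxygens as `O=C=O`. The six ring carbons that remain make up `Cl[c:10]1[cH:6][cH:9][cH:11][c:4](Br)[cH:2]1`, with chlorine on C10 and bromine on C4.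

What should we look for from these structures? One would expect the step to run downhill. The forecaster reasoned that the new aromatic ring and the carbon-oxygen double bonds of the departing molecule would outweigh the cost of cleaving two sigma bonds. The forecaster reasoned that both sigma bonds would have to break in part before the ring could turn aromatic. It thought the bridgehead chlorine should help the barrier slightly.

Let us fix our terms before any number: unless something else is named, an energy here is an electronic energy at ωB97M-V/def2-TZVP on geometries from B3LYP-D3(BJ)/def2-SVP in the gas phase, and a barrier is counted from the reactant at its lowest located minimum. The climb to the saddle point comes out as a 19.4 kcal/mol barrier in electronic energy above the reactant at its lowest located minimum at ωB97M-V/def2-TZVP//B3LYP-D3(BJ)/def2-SVP in the gas phase. The blind forecast of 27.0 kcal/mol for the barrier in electronic energy above the reactant at its lowest located minimum at ωB97M-V/def2-TZVP//B3LYP-D3(BJ)/def2-SVP in the gas phase was 7.6 kcal/mol too high.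

The left of the arrow holds one molecule. A second starting point gives a 19.4 kcal/mol barrier in electronic energy above the minimum at the reactant end of the path at ωB97M-V/def2-TZVP//B3LYP-D3(BJ)/def2-SVP in the gas phase.

Now we keep the geometries and change the method. The barrier in electronic energy above the reactant at its lowest located minimum in the gas phase, always with the saddle point and the minima on both sides as optimised at B3LYP-D3(BJ)/def2-SVP, comes to 14.6 kcal/mol at B3LYP-D3(BJ)/def2-SVP, 14.2 kcal/mol at B3LYP/6-31G(d), 14.2 kcal/mol at B3LYP-D3(BJ)/6-31G(d), 19.7 kcal/mol at ωB97X-D/def2-SVP and 19.4 kcal/mol at ωB97M-V/def2-TZVP. We take the shifts in turn. Set against B3LYP-D3(BJ)/def2-SVP, B3LYP/6-31G(d)//B3LYP-D3(BJ)/def2-SVP moves the barrier, counted from the reactant at its lowest located minimum, by 0.4 kcal/mol, which counts as about the same, both in electronic energy in the gas phase, and set against B3LYP-D3(BJ)/def2-SVP, B3LYP-D3(BJ)/6-31G(d)//B3LYP-D3(BJ)/def2-SVP moves the barrier, counted from the reactant at its lowest located minimum, by 0.4 kcal/mol, which counts as about the same, both in electronic energy in the gas phase. Next on the board, set against B3LYP-D3(BJ)/def2-SVP, ωB97X-D/def2-SVP//B3LYP-D3(BJ)/def2-SVP raises the barrier, counted from the reactant at its lowest located minimum, by 5.1 kcal/mol, both in electronic energy in the gas phase.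

The continuum models come last. Going from the gas phase to a conductor-like polarizable continuum model of toluene at B3LYP-D3(BJ)/def2-SVP, in electronic energy, moves the barrier, counted from the reactant at its lowest located minimum, by 0.2 kcal/mol, which counts as about the same, and going from the gas phase to the SMD (solvation model based on density) continuum model of toluene at B3LYP-D3(BJ)/def2-SVP, in electronic energy, moves the barrier, counted from the reactant at its lowest located minimum, by 0.1 kcal/mol, which counts as about the same. For the other solvent, going from the gas phase to a conductor-like polarizable continuum model of acetonitrile at B3LYP-D3(BJ)/def2-SVP, in electronic energy, moves the barrier, counted from the reactant at its lowest located minimum, by 0.4 kcal/mol, which counts as about the same, and going from the gas phase to the SMD (solvation model based on density) continuum model of acetonitrile at B3LYP-D3(BJ)/def2-SVP, in electronic energy, moves the barrier, counted from the reactant at its lowest located minimum, by 0.3 kcal/mol, which counts as about the same.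

Where does the step lead? The path closes with a reaction energy in electronic energy between the minima at the two ends of the path at B3LYP-D3(BJ)/def2-SVP in the gas phase that comes to -57.8 kcal/mol. Our main method has a reaction energy in electronic energy between the minima at the two ends of the path at ωB97M-V/def2-TZVP//B3LYP-D3(BJ)/def2-SVP in the gas phase that comes to -52.3 kcal/mol. The two products give a reaction energy in electronic energy between the separate, relaxed molecules of the two sides at ωB97M-V/def2-TZVP//B3LYP-D3(BJ)/def2-SVP in the gas phase that comes to -49.4 kcal/mol. The blind forecast of -45.0 kcal/mol for the reaction energy in electronic energy between the separate, relaxed molecules of the two sides at ωB97M-V/def2-TZVP//B3LYP-D3(BJ)/def2-SVP in the gas phase was 4.4 kcal/mol too high.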